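Consider `CC[C:4]#[N+:5][C-:8](C)[CH:9]=[C:2](C)[CH3:3]>>CC/[CH:4]=[N:5]/[C:8](C)=[CH:9]\[C:2](C)=[CH2:3]`. On the left, C4 carries an ethyl group and is triply bonded to N5, which bears the formal positive charge. N5 is joined to C8, which bears the formal negative charge and a methyl group. C8 is joined in turn to C9, a carbon with one hydrogen, and C9 is double-bonded to C2. C2 carries two methyl groups, and one of them is C3, the carbon that holds H3. The atoms that exchange H3 therefore stand at the two ends of one chain: C3, C2, C9, C8, N5, C4. On the right, the former H3 is bonded to C4, C4 is double-bonded to N5, and the structure has no formal charges. The step drawn here, read from left to right, is a [1,6] shift of hydrogen from a methyl group, cis to the dipole on the far carbon of the vinyl group, to the nitrile carbon of a C-vinyl nitrile ylide, giving a 2-azatriene. As drawn, H3-C4 forms and H3-C3 breaks. C3-C2 rises to a double bond, C9-C8 rises to a double bond, and C2-C9 drops to a single bond.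

The saddle point and the minima on both sides were optimised at B3LYP-D3(BJ)/def2-SVP, and every other level in this discussion is a single point on those geometries. Two questions remain open. How high is the barrier to this step at each level? And how far does the number differ from one level to the next? The setting, unless another is named: electronic energy, B3LYP-D3(BJ)/def2-SVP, the gas phase, with a barrier measured from the reactant at its lowest located minimum.

For the geometry's own level, the calculation finds an 11.0 kcal/mol barrier in electronic energy above the reactant at its lowest located minimum at B3LYP-D3(BJ)/def2-SVP in the gas phase. A single point with the same functional and another basis set gives a 12.3 kcal/mol barrier in electronic energy above the reactant at its lowest located minimum at B3LYP-D3(BJ)/def2-TZVP//B3LYP-D3(BJ)/def2-SVP in the gas phase. A single point with another functional on that basis set gives a 14.9 kcal/mol barrier in electronic energy above the reactant at its lowest located minimum at M06-2X/def2-TZVP//B3LYP-D3(BJ)/def2-SVP in the gas phase.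

The two ends of the path can be compared at the same levels. The geometry's own level yields a reaction energy that comes to -24.0 kcal/mol in electronic energy between the reactant and the product, each at its lowest located minimum at B3LYP-D3(BJ)/def2-SVP in the gas phase. The first single point brings a reaction energy that comes to -24.2 kcal/mol in electronic energy between the reactant and the product, each at its lowest located minimum at B3LYP-D3(BJ)/def2-TZVP//B3LYP-D3(BJ)/def2-SVP in the gas phase. The second single point brings a reaction energy that comes to -26.6 kcal/mol in electronic energy between the reactant and the product, each at its lowest located minimum at M06-2X/def2-TZVP//B3LYP-D3(BJ)/def2-SVP in the gas phase.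

What separates each single-point barrier from the barrier at the geometry's own level? In electronic energy in the gas phase, the change from B3LYP-D3(BJ)/def2-SVP to B3LYP-D3(BJ)/def2-TZVP//B3LYP-D3(BJ)/def2-SVP raises the barrier, counted from the reactant at its lowest located minimum, by 1.3 kcal/mol. For the second single point, in electronic energy in the gas phase, the change from B3LYP-D3(BJ)/def2-SVP to M06-2X/def2-TZVP//B3LYP-D3(BJ)/def2-SVP raises the barrier, counted from the reactant at its lowest located minimum, by 3.9 kcal/mol.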